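`O=C1N([CH:5][C@@H]1CC)S(=O)(=O)c1ccc(C)cc1.C(#N)[CH:1]=[CH2:6]`

A: The bonds to settle are C5-C6 and C6-C1, in this reaction as drawn: `O=C1N([CH:5][C@@H]1CC)S(=O)(=O)c1ccc(C)cc1.C(#N)[CH:1]=[CH2:6]>>O=C1[C@H]([C@H:5]([CH2:6][CH:1]C#N)N1S(c1ccc(C)cc1)(=O)=O)CC`.

B: Which of them form, and which break?

A: C5-C6 forms. C6-C1 becomes a single bond. No bond breaks as drawn. In kind, the step is an attack of a carbon radical on an alkene with an acceptor group.

B: What sits on the reacting atoms?

A: The substrate holds a four-membered ring with a carbonyl group and a ring nitrogen. C5 carries the unpaired electron. It is bonded to that nitrogen, which bears a sulfonyl group, and to the ring carbon that bears the ethyl group. In the acrylonitrile, C6 is the methylene carbon and C1 bears the cyano group. In the product the unpaired electron stands on C1.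

B: At the transition state, how far apart are C5 and C6, and how long is C6-C1?

A: The saddle point shows C5-C6 of length 2.30 Å at the saddle point, with C6-C1 at 1.35 Å in the transition state.

B: What are the lengths of C6-C1 on the two sides?

A: The computation shows C6-C1 measuring 1.33 Å at the start of the path, against C6-C1 at 1.49 Å at the product end.

B: And the new bond in the product?

A: The optimised structure has C5-C6 of length 1.52 Å in the path's last minimum.

B: How high is the climb?

A: For the energies, barriers count from the complex of the two partners, as gas-phase free energy (298 K, 1 atm, Grimme's treatment of low modes). The geometries and energies are those of a neural network potential, OrbMol v2. This step has a barrier that comes to 8.1 kcal/mol. The start is one located arrangement of the partners, in one conformer, which need not be the lowest.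

B: Where does the step finish?

A: The calculation reports a reaction energy that comes to -28.7 kcal/mol from the first minimum to the last. The potential approximates ωB97M-V with def2-TZVPD.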